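In `C/[C:2](=[CH:1]/[C:7](c1ccc([N+](=O)[O-])cc1)=[O:4])[O:9][CH:3]=O>>C[C:2](/[CH:1]=[C:7](/c1ccc([N+](=O)[O-])cc1)[O:4][CH:3]=O)=[O:9]`, what changes between the two structures, and what barrier goes with that change?

One bond has to form, O4-C3, and one has to break, O9-C3. As drawn, from left to right, this step is a 1,5-shift of an acyl group between the two oxygens of an enol ester of a 1,3-dicarbonyl compound.

Start with the reactant and read it atom by atom. C2 carries a methyl group, O9 and a double bond to C1. C1 carries one hydrogen and is joined to C7. C7 bears O4, doubly bonded as a ketone oxygen, and a phenyl ring with a nitro group para to the point of attachment. O9 is the ester oxygen: it links C2 to C3. C3 bears one hydrogen and a doubly bonded oxygen that has no label, and this makes the acyl group a formyl group. As drawn, O9 and C7 stand on one side of the C1-C2 double bond, and the methyl group and the hydrogen on C1 stand on the other. O9, C2, C1, C7 and O4 form a chain of five atoms with an oxygen at each end, and C3 is attached at the O9 end.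

Four bonds of that chain change their order. C2-O9 rises to a double bond. C1-C2 drops to a single bond. C7-C1 rises to a double bond. O4-C7 drops to a single bond.

In the product, `C[C:2](=[O:9])/[CH:1]=[C:7](\[O:4][CH:3]=O)c1ccc([N+](=O)[O-])cc1`, C2 is a ketone carbon, and C7 bears the formyl group through O4. The new C7-C1 double bond has O4 and C2 on one side.

Counted from the reactant at its lowest located minimum; in this class one molecule passes through the saddle point; all at B3LYP-D3(BJ)/def2-SVP in the gas phase, the geometries and harmonic frequencies too. Zero-point energy is what a molecule's vibrations keep at absolute zero; a barrier takes in its change from starting point to saddle point. The barrier goes from 10.6 kcal/mol in electronic energy to 10.2 kcal/mol with zero-point energy: by -0.4 kcal/mol. Four in five of 213 counted reactions of the class show a correction from -0.9 kcal/mol to -0.3 kcal/mol, median -0.5 kcal/mol. Taking 0.5 kcal/mol off the electronic barrier of each of these reactions gave the one with zero-point energy to within 0.4 kcal/mol in at least four cases in five: the margin to keep. What the median correction gives here, 10.1 kcal/mol, misses the computed 10.2 kcal/mol by 0.1 kcal/mol: inside the margin.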